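The bonds to make in `[N-:8]=[N+:6]=[O:7].C/[CH:4]=[CH:2]\[N+](=O)[O-]>>C[C@@H:4]1[N:8]=[N:6][O:7][C@@H:2]1[N+](=O)[O-]` are O7-C2 and N8-C4. No bond breaks outright. O7-N6 drops to a single bond. C2-C4 drops to a single bond. I read the partners off next. In `[N-:8]=[N+:6]=[O:7]` the three atoms run N8, N6, O7, with N8 and O7 at the ends of the chain. As drawn, N8 carries the negative formal charge and N6 the positive one. In `C/[CH:4]=[CH:2]\[N+](=O)[O-]` C2 and C4 are the two carbons of the alkene. C2 carries the nitro group and C4 carries the methyl group. Each end of the chain meets one alkene carbon. So O7 lands on the nitro carbon and N8 lands on the methyl carbon. C2, C4, N8, N6 and O7 close into a ring of five atoms in `C[C@@H]1N=NO[C@@H]1[N+](=O)[O-]`. The step drawn here, read from left to right, is a 1,3-dipolar cycloaddition of nitrous oxide to an alkene.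

Now I turn to the calculation. The saddle point and the minima on both sides were optimised at B3LYP-D3(BJ)/def2-SVP in the gas phase. At that saddle point the reacting atoms form a ring of five atoms. Three questions are open. How high is the saddle point above the two separated molecules? Where does the product lie against them? How far does each number differ from one level to another?

I take the geometry's own level to begin with. Energies are given in electronic energy at B3LYP-D3(BJ)/def2-SVP in the gas phase and a barrier is counted from the separated molecules, unless something else is named. For the climb to the saddle point I write down a barrier of 27.6 kcal/mol in electronic energy above the separated molecules at B3LYP-D3(BJ)/def2-SVP in the gas phase. For the two ends of the step I note a reaction energy that comes to -7.9 kcal/mol in electronic energy between the separate, relaxed molecules of the two sides at B3LYP-D3(BJ)/def2-SVP in the gas phase. These two numbers are my reference.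

I stay with the basis set and take the next level as a single point on those optimised structures. Here the climb comes out as a barrier of 32.3 kcal/mol in electronic energy above the separated molecules at B3LYP/def2-SVP//B3LYP-D3(BJ)/def2-SVP in the gas phase. The two ends give a reaction energy that comes to -3.3 kcal/mol in electronic energy between the separate, relaxed molecules of the two sides at B3LYP/def2-SVP//B3LYP-D3(BJ)/def2-SVP in the gas phase. Going from B3LYP-D3(BJ)/def2-SVP to B3LYP/def2-SVP//B3LYP-D3(BJ)/def2-SVP, in electronic energy in the gas phase, raises the barrier, counted from the separated molecules, by 4.7 kcal/mol.

I note that shift and move on. The last level brings another functional and another basis set, again as a single point on those structures. For the climb I now have a barrier of 29.5 kcal/mol in electronic energy above the separated molecules at PBE0-D3(BJ)/def2-TZVP//B3LYP-D3(BJ)/def2-SVP in the gas phase. For the two ends I have a reaction energy that comes to -11.0 kcal/mol in electronic energy between the separate, relaxed molecules of the two sides at PBE0-D3(BJ)/def2-TZVP//B3LYP-D3(BJ)/def2-SVP in the gas phase. Going from B3LYP-D3(BJ)/def2-SVP to PBE0-D3(BJ)/def2-TZVP//B3LYP-D3(BJ)/def2-SVP, in electronic energy in the gas phase, raises the barrier, counted from the separated molecules, by 1.9 kcal/mol.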